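`C[Si](C)(C)[C@:2]1(C)[CH2:9][N:5]1[N:4]=O`

Start with the bonds, everyone: C2-N5 and C9-N5 are the two that have to break in `C[Si](C)(C)[C@:2]1(C)[CH2:9][N:5]1[N:4]=O>>C[Si](C)(C)[C:2](C)=[CH2:9].O=[N+:4]=[N-:5]`. No bond is drawn as forming. What do you see in the reactant? `C[C@@:2]1([Si](C)(C)C)[CH2:9][N:5]1[N:4]=O` holds a three-membered ring. Its members are C2, C9 and N5. C2 also carries a methyl group and a trimethylsilyl group, N5 carries N4, and N4 carries the oxygen. As drawn, C2-C9 rises to a double bond, and N5-N4 rises to a double bond as well. You are left with two molecules, `C=C(C)[Si](C)(C)C` and `[N-]=[N+]=O`. As drawn, from left to right, this step is a cheletropic loss of nitrous oxide from an N-nitrosoaziridine.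

How high is the barrier of this step? And when somebody quotes that number, what kind of energy is it, counted from where, at which level, in which medium? Let us fix a reference. Unless something else is named, an energy here is an electronic energy at ωB97M-V/def2-TZVP on geometries from B3LYP-D3(BJ)/def2-SVP in the gas phase, and a barrier is counted from the reactant at its lowest located minimum. On that footing, the step faces a 25.8 kcal/mol barrier in electronic energy above the reactant at its lowest located minimum at ωB97M-V/def2-TZVP//B3LYP-D3(BJ)/def2-SVP in the gas phase.

Now keep the same saddle point and change the kind of energy. Zero-point energy is the vibrational energy that a molecule retains in its lowest vibrational state. Include it and the step has a 24.0 kcal/mol barrier in electronic energy with zero-point energy above the reactant at its lowest located minimum at ωB97M-V/def2-TZVP//B3LYP-D3(BJ)/def2-SVP in the gas phase. Going from electronic energy to electronic energy with zero-point energy at B3LYP-D3(BJ)/def2-SVP in the gas phase lowers the barrier, counted from the reactant at its lowest located minimum, by 1.8 kcal/mol. Next comes enthalpy, with a 24.0 kcal/mol barrier in enthalpy above the reactant at its lowest located minimum at ωB97M-V/def2-TZVP//B3LYP-D3(BJ)/def2-SVP in the gas phase. Going from electronic energy to enthalpy at B3LYP-D3(BJ)/def2-SVP in the gas phase lowers the barrier, counted from the reactant at its lowest located minimum, by 1.8 kcal/mol. Free energy is the next stop, and there the calculation arrives at a 23.7 kcal/mol barrier in free energy (harmonic, 1 atm) above the reactant at its lowest located minimum at ωB97M-V/def2-TZVP//B3LYP-D3(BJ)/def2-SVP in the gas phase. Going from electronic energy to free energy (harmonic, 1 atm) at B3LYP-D3(BJ)/def2-SVP in the gas phase lowers the barrier, counted from the reactant at its lowest located minimum, by 2.1 kcal/mol. What about the treatment of the low modes? Here the step stands at a 23.9 kcal/mol barrier in free energy (low modes after Grimme, 1 atm) above the reactant at its lowest located minimum at ωB97M-V/def2-TZVP//B3LYP-D3(BJ)/def2-SVP in the gas phase. Going from electronic energy to free energy (low modes after Grimme, 1 atm) at B3LYP-D3(BJ)/def2-SVP in the gas phase lowers the barrier, counted from the reactant at its lowest located minimum, by 1.9 kcal/mol. And the standard state? The harmonic route carries a 23.7 kcal/mol barrier in free energy (harmonic, 1 M) above the reactant at its lowest located minimum at ωB97M-V/def2-TZVP//B3LYP-D3(BJ)/def2-SVP in the gas phase, and the low-mode route carries a 23.9 kcal/mol barrier in free energy (low modes after Grimme, 1 M) above the reactant at its lowest located minimum at ωB97M-V/def2-TZVP//B3LYP-D3(BJ)/def2-SVP in the gas phase. Going from electronic energy to free energy (harmonic, 1 M) at B3LYP-D3(BJ)/def2-SVP in the gas phase lowers the barrier, counted from the reactant at its lowest located minimum, by 2.1 kcal/mol, and going from electronic energy to free energy (low modes after Grimme, 1 M) at B3LYP-D3(BJ)/def2-SVP in the gas phase lowers the barrier, counted from the reactant at its lowest located minimum, by 1.9 kcal/mol.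

Now go back to electronic energy, keep the geometries and change the level. The barrier in electronic energy above the reactant at its lowest located minimum in the gas phase, always with the saddle point and the minima on both sides as optimised at B3LYP-D3(BJ)/def2-SVP, comes to 22.4 kcal/mol at B3LYP-D3(BJ)/def2-SVP, 29.9 kcal/mol at ωB97X-D/def2-SVP, 25.8 kcal/mol at ωB97X-D/def2-TZVP and 25.8 kcal/mol at ωB97M-V/def2-TZVP. What moves against the geometry's own level? In electronic energy in the gas phase, the change from B3LYP-D3(BJ)/def2-SVP to ωB97X-D/def2-SVP//B3LYP-D3(BJ)/def2-SVP raises the barrier, counted from the reactant at its lowest located minimum, by 7.5 kcal/mol. For the second basis set, in electronic energy in the gas phase, the change from B3LYP-D3(BJ)/def2-SVP to ωB97X-D/def2-TZVP//B3LYP-D3(BJ)/def2-SVP raises the barrier, counted from the reactant at its lowest located minimum, by 3.4 kcal/mol.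

One setting remains, the medium. What happens when a continuum surrounds the molecule? Going from the gas phase to a conductor-like polarizable continuum model of acetonitrile at B3LYP-D3(BJ)/def2-SVP, in electronic energy, lowers the barrier, counted from the reactant at its lowest located minimum, by 2.2 kcal/mol, and going from the gas phase to the SMD (solvation model based on density) continuum model of acetonitrile at B3LYP-D3(BJ)/def2-SVP, in electronic energy, lowers the barrier, counted from the reactant at its lowest located minimum, by 1.9 kcal/mol. Going from the gas phase to a conductor-like polarizable continuum model of toluene at B3LYP-D3(BJ)/def2-SVP, in electronic energy, lowers the barrier, counted from the reactant at its lowest located minimum, by 1.1 kcal/mol, and going from the gas phase to the SMD (solvation model based on density) continuum model of toluene at B3LYP-D3(BJ)/def2-SVP, in electronic energy, moves the barrier, counted from the reactant at its lowest located minimum, by 0.6 kcal/mol, which counts as about the same.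

Where does the step lead? The path has a reaction energy in electronic energy between the minima at the two ends of the path at ωB97M-V/def2-TZVP//B3LYP-D3(BJ)/def2-SVP in the gas phase that comes to -24.6 kcal/mol. The calculation also reports a reaction energy in electronic energy between the minima at the two ends of the path at B3LYP-D3(BJ)/def2-SVP in the gas phase that comes to -27.5 kcal/mol.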